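Notes to self on this pair, starting with the drawings. The labelled methoxymethyl reactant is `COC[C:4]1=[CH:10][C@H:1]2[CH2:3][CH2:7][C@@H:11]1[C:5](C#N)=[C:2]2C#N`, and the ethoxy reactant is `CCO[C:4]1=[CH:10][C@H:1]2[CH2:3][CH2:7][C@@H:11]1[C:5](C#N)=[C:2]2C#N`. The two differ only in the group on C4. Cyano groups sit on C2 and C5, and those two carbons share a double bond. C4 shares its double bond with C10. The bridgeheads C1 and C11 are linked through the two-carbon bridge C3-C7.

The whole step, drawn for the methoxymethyl member, is `COC[C:4]1=[CH:10][C@H:1]2[CH2:3][CH2:7][C@@H:11]1[C:5](C#N)=[C:2]2C#N>>COC[c:4]1[cH:10][cH:1][c:2](C#N)[c:5](C#N)[cH:11]1.[CH2:3]=[CH2:7]`. C1-C3 breaks and C11-C7 breaks. C3-C7 rises to a double bond, and that bridge leaves as ethylene, while the remaining ring ends as a benzene ring. The varied group stands on neither breaking bond. C4 is joined directly to the bridgehead C11, and C10 stands between C4 and the other bridgehead, C1. In the ethoxy member, oxygen is the atom attached to C4. In the methoxymethyl member, a saturated carbon is attached there.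

The forecaster reasoned that the ethoxy group would act as a strong donor through its oxygen. It thought the methoxymethyl group would behave like a nearly neutral alkyl group. The forecaster argued that the oxygen would conjugate with the forming ring and with the cyano group on C2, para to C4. That push-pull effect should repay the conjugation lost from the reactant. The forecaster also reasoned that the oxygen lone pair would ease an electron deficiency at C11, and that the methoxymethyl carbon could offer no such help. The forecaster concluded that the ethoxy member would have the lower barrier, and it guessed a definite size for the gap.

For the energies, what follows is electronic energy at ωB97M-V/def2-TZVP on geometries from B3LYP-D3(BJ)/def2-SVP in the gas phase wherever nothing else is named, with each barrier counted from the reactant at its lowest located minimum. The blind forecast that the ethoxy member would have the lower barrier does not hold: the barrier in electronic energy above the reactant at its lowest located minimum at ωB97M-V/def2-TZVP//B3LYP-D3(BJ)/def2-SVP in the gas phase for the ethoxy member, 38.8 kcal/mol, is higher than that for the methoxymethyl member, 37.2 kcal/mol. On the size of the gap, the blind forecast of 2.0 kcal/mol for the gap by which the ethoxy member would lie below the other, both barriers taken in electronic energy above the reactant at its lowest located minimum at ωB97M-V/def2-TZVP//B3LYP-D3(BJ)/def2-SVP in the gas phase, came out 3.6 kcal/mol too large. Between the two members, the barrier in electronic energy above the reactant at its lowest located minimum at ωB97M-V/def2-TZVP//B3LYP-D3(BJ)/def2-SVP in the gas phase of the ethoxy member lies 1.6 kcal/mol above that of the methoxymethyl member.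

Now the transition states, bond by bond, with the two breaking bonds read for each member. For the bond data, charges are IAO charges and bond orders are Wiberg bond orders in the IAO basis, at B3LYP-D3(BJ)/def2-SVP. C1-C3 at the transition state of the methoxymethyl member, 2.13 Å, and C11-C7, 2.11 Å, are about the same. Turning to the ethoxy member, C1-C3 at the transition state of the ethoxy member, 2.14 Å, is longer than C11-C7, 2.08 Å.

How far along is each bond? At the transition state of the methoxymethyl member, C1-C3 and C11-C7 are about equally far along. At the transition state of the ethoxy member, C1-C3 and C11-C7 are about equally far along. Along the path, the transition state is central in both members. Setting the members side by side, the two members are about the same in the C1-C3 distance, the C11-C7 distance, the charge on C1, the charge on C11, the charge on C7 and the charge on C3, all at the transition state.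

Next, where the step ends, with ethylene and the substituted benzene apart. At that end, the reaction energy in electronic energy between the separate, relaxed molecules of the two sides at ωB97M-V/def2-TZVP//B3LYP-D3(BJ)/def2-SVP in the gas phase for the methoxymethyl member, 7.6 kcal/mol, and that for the ethoxy member, 6.7 kcal/mol, are about the same.

One more pair of barriers belongs in these notes: the barrier in electronic energy above the reactant at its lowest located minimum at B3LYP-D3(BJ)/def2-SVP in the gas phase for the methoxymethyl member, 31.4 kcal/mol, is lower than that for the ethoxy member, 32.5 kcal/mol.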